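`C[c:5]1[cH:7][n:9][n:6](O)[c:8]1N`

Question: how far, and which way, is the barrier of this step corrected, and what margin belongs to a further step of its class?

An amino group on C8, a hydroxy group on N6 and a methyl group on C5 sit at the reacting atoms of the step as drawn: `C[c:5]1[cH:7][n:9][n:6](O)[c:8]1N>>C[C:5]1=[CH:7][N:9]2[C:8]1(N)[N:6]2O`. The steps classed with this one are steps that start from one molecule, taken from two public data sets and computed anew; they share one pattern of bonds with it: a carbon-nitrogen bond forms, an aromatic carbon-carbon bond becomes a double bond, an aromatic carbon-carbon bond becomes a single bond, two aromatic carbon-nitrogen bonds become single bonds and an aromatic nitrogen-nitrogen bond becomes a single bond. The class takes in which changing bonds share an atom and leaves out all else in a structure; in size the members go up to 10 non-hydrogen atoms.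

The reactant, `C[c:5]1[cH:7][n:9][n:6](O)[c:8]1N`, is a single aromatic five-membered ring with two adjacent nitrogens, running C5, C7, N9, N6, C8 and back to C5. C7 carries a hydrogen and N9 carries no substituent. C8 and N9 are not bonded in this ring: N6 lies between them on one side, C5 and C7 on the other. The step is an isomerisation of one molecule, and neither side has a formal charge. The new bond is C8-N9, which joins the carbon bearing the amino group to the bare nitrogen across the ring. C8-C5 drops to a single bond, C5-C7 rises to a double bond, C7-N9 drops to a single bond, N6-C8 drops to a single bond and N6-N9 drops to a single bond. The product, `C[C:5]1=[CH:7][N:9]2[N:6](O)[C:8]12N`, is bicyclic: C8-N9 is shared by a new three-membered ring of C8, N6 and N9 and a new four-membered ring of C5, C7, N9 and C8. C8 now bears the amino group beside its three ring bonds, and N9 is a bridgehead nitrogen.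

In this class one molecule passes through the saddle point; its barriers here are measured from the minimum at the reactant end of the path, at B3LYP-D3(BJ)/def2-SVP, on that level's own geometries and harmonic frequencies, the gas ideal at 1 atm, 298.15 K. To reach a free energy of activation the electronic barrier is corrected for zero-point energy, for thermal enthalpy and, through minus the temperature times its change, for entropy. For this step the calculation gives 82.8 kcal/mol in electronic energy and 81.0 kcal/mol in free energy: its correction is -1.8 kcal/mol. 54 of this class's steps give a median correction of -2.9 kcal/mol; their middle four fifths span -3.5 kcal/mol to -1.8 kcal/mol; the step told here lies at the upper end of that range. On a further step of the class take 2.9 kcal/mol off the electronic barrier and keep a margin of 1.1 kcal/mol: that held in at least four of five counted steps. 82.8 kcal/mol less 2.9 kcal/mol leaves 79.9 kcal/mol; computed: 81.0 kcal/mol; the gap, 1.1 kcal/mol, lies inside the margin.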